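`Clc1ccc(-c2cc([CH:8]=[O:1])c(-c3ccccc3)s2)cc1.Cc1cc(C)c(N2N=C3CCCN3[C:9]2)c(C)c1.CO`

The bonds at issue are C8-C9 and O1-C8, in the reaction as drawn: `Clc1ccc(-c2cc([CH:8]=[O:1])c(-c3ccccc3)s2)cc1.Cc1cc(C)c(N2N=C3CCCN3[C:9]2)c(C)c1.CO>>Cc1cc(C)c(-[n+]2nc3n([c:9]2[C@H:8](c2cc(-c4ccc(Cl)cc4)sc2-c2ccccc2)[O-:1])CCC3)c(C)c1.CO`. C8-C9 forms, and O1-C8 becomes single. The drawing shows an addition of an N-heterocyclic carbene to an aldehyde, with methanol beside the oxygen.

C8 is the aldehyde carbon: it carries a hydrogen and stands on the thiophene ring, on a ring carbon whose neighbour bears the phenyl group. C9 is the carbene carbon of the mesityltriazolylidene. Its two ring neighbours are both nitrogen atoms, one bearing the mesityl group and the other shared with the fused saturated ring. In the product, C8 bears O1, a hydrogen, C9 and the thiophene carbon, and it is drawn as a stereocentre. O1 carries a formal negative charge there, and the nitrogen bearing the mesityl group carries a formal positive charge. The methanol appears unchanged on both sides of the drawing.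

How close do C8 and C9 come at the saddle point, and how much of the carbonyl double bond remains there? The computed structure has C8-C9 at 2.08 Å in the transition structure, set beside C8-C9 of length 1.54 Å at the product end of the path. Here bond orders are of Wiberg's kind, taken from GFN2-xTB. The saddle point carries a C8-C9 bond order of 0.37 in the transition structure and an O1-C8 bond order of 1.55.

How large is the barrier, and where does the step finish? Gas-phase electronic energy is meant, counted from the minimum at the start of the path; in that minimum the molecules lie together as a single complex. A neural network potential named OrbMol v2 gave energies and coordinates. The potential mimics ωB97M-V with def2-TZVPD. A small network taught on like steps at the potential's target DFT level corrected each electronic energy. The calculation yields a 4.5 kcal/mol barrier. The step closes with an energy of reaction of -6.0 kcal/mol from one end of the path to the other, where the products lie together as one complex. The barrier starts from a single conformer and arrangement of the partners, and a lower one may exist. The drawing leaves out a hydrogen bond from a hydroxyl hydrogen of the methanol to O1, present at all three points.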